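Which bonds have to be made and broken, atom by atom, in `O=c1o[cH:9][cH:8][cH:2][cH:1]1.N#CC[CH:3]=[CH2:4]>>N#CC[C@@H:3]1[C@@H:9]2OC(=O)[C@@H:1]([CH:2]=[CH:8]2)[CH2:4]1`?

As drawn, from left to right, this step is a Diels-Alder reaction of a 2-pyrone with an alkene. The bonds C1-C4 and C9-C3 are the two that form, and each joins the pyrone to the alkene. No bond between two atoms breaks outright. Written with alternating bonds, the pyrone is a six-membered ring of five carbons and one oxygen, with double bonds at C1-C2 and C8-C9 and a single bond at C2-C8. On the product side, C1-C2 drops to a single bond, C8-C9 drops to a single bond, and C2-C8 rises to a double bond. In the pyrone, C1 has the carbonyl carbon as a neighbour, C9 has the ring oxygen, and each carries one hydrogen. The alkene is a short nitrile: C4 is a methylene end, and C3 carries one hydrogen and a cyanomethyl group. C4-C3 drops to a single bond. The product is a single bridged bicyclic lactone. Its carbon ring runs through C1, C2, C8, C9, C3 and C4, and the ester group spans that ring, with its oxygen on C9 and its carbonyl carbon on C1. The cyanomethyl group stands on C3, the neighbour of C9, and C1, C3 and C9 are stereocentres as drawn.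

All energies are electronic energies in the gas phase; a reaction energy is the difference between the separate, relaxed molecules of the two sides; one set of geometries, optimised at B3LYP-D3(BJ)/def2-SVP, serves both levels. This step's reaction energy is -28.1 kcal/mol at M06-2X/def2-TZVP and -31.5 kcal/mol at ωB97M-V/def2-TZVP: the reaction energy shifts by -3.4 kcal/mol. Among the 317 steps counted for this class, the shift has a median of -4.1 kcal/mol, eight of ten from -4.7 kcal/mol to -3.5 kcal/mol; this step, one of those counted, lies over that span. For a further step in this class, the class's rule gives its reaction energy at ωB97M-V/def2-TZVP as the one at M06-2X/def2-TZVP less 4.1 kcal/mol, give or take 0.6 kcal/mol, that span's farthest reach from its median; it is the shift's spread that the margin measures: how near either level comes to the true value is another matter. This step by the rule: -28.1 kcal/mol less 4.1 kcal/mol comes to -32.2 kcal/mol, against -31.5 kcal/mol at ωB97M-V/def2-TZVP, 0.7 kcal/mol away, outside the margin.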